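`COC(=O)[C:4]1=[C:2](c2ccco2)[C@@H:6]2O[C@H:7]1[CH:5]=[CH:9]2`

The bonds to break are C6-C2 and C7-C4, and you can read them off the reaction as drawn: `COC(=O)[C:4]1=[C:2](c2ccco2)[C@@H:6]2O[C@H:7]1[CH:5]=[CH:9]2>>COC(=O)[C:4]#[C:2]c1ccco1.o1[cH:6][cH:9][cH:5][cH:7]1`. As drawn, from left to right, this step is a retro-Diels-Alder loss of an alkyne from a 7-oxanorbornadiene to a furan.

What is the one molecule on the left? It is a bicyclic molecule whose carbon skeleton is a six-membered ring. Walk round that ring and you meet C4, C2, C6, C9, C5 and C7, and one oxygen bridges C6 and C7. Two double bonds lie in the ring, C4-C2 and C9-C5.

What sits on the reacting atoms? C4 carries a methyl ester group and C2 carries a furan ring, joined through the ring carbon next to its oxygen. C6 and C7, the two bridgeheads, each bear one hydrogen.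

Now cut C6-C2 and C7-C4. Nothing then joins C4 and C2 to the rest, and no pair of atoms has a bond that it lacked on the left. What changes among the bonds that remain? C4-C2 rises to a triple bond, and this gives the alkyne, one of the two molecules on the right. The other molecule is a furan, a five-membered ring with one oxygen. Its ring is made of the bridging oxygen with C6, C9, C5 and C7. There, C6-C9 rises to a double bond, C5-C7 rises to a double bond, and C9-C5 drops to a single bond. This furan is a separate ring from the furan ring on C2.

Throughout this class one molecule becomes two; the geometries, the harmonic frequencies and the energies all come from one level, B3LYP-D3(BJ)/def2-SVP in the gas phase; both reaction energies are differences between the separate, relaxed molecules of the two sides, product side less reactant side. For this step the calculation gives a reaction energy of 23.2 kcal/mol in electronic energy and of 19.9 kcal/mol with zero-point energy: its correction is -3.3 kcal/mol. The correction is a change in zero-point energy, the energy that every vibration keeps even at absolute zero: where one molecule splits, some of its vibrations turn into translation and rotation of the two parts, which takes from the product side's zero-point energy. Whatever the class, over 8,144 computed steps in which one molecule becomes two, the largest with 24 non-hydrogen atoms, the median of the corrections is -3.8 kcal/mol and four in five fall between -5.0 kcal/mol and -2.4 kcal/mol; for any such step of a class not counted here: take 3.8 kcal/mol off its electronic reaction energy; margin 1.4 kcal/mol. Within the class, over 242 counted steps, the correction has its median at -3.8 kcal/mol; -4.4 kcal/mol to -3.0 kcal/mol holds four of five; this step's own correction lies inside that range. With the class known, take 3.8 kcal/mol off a further step's electronic reaction energy to get the one with zero-point energy, with a margin of 0.8 kcal/mol, as far as that range reaches from the median; what the margin covers is the correction's spread, not the error of a reaction energy. On this step, by the count of molecules alone, 23.2 kcal/mol less 3.8 kcal/mol gives 19.4 kcal/mol, 0.5 kcal/mol from the computed 19.9 kcal/mol: inside the count's margin of 1.4 kcal/mol. Worked with the class's median, 23.2 kcal/mol less 3.8 kcal/mol comes to 19.4 kcal/mol, 0.5 kcal/mol from the computed 19.9 kcal/mol, inside the class's margin of 0.8 kcal/mol; the two estimates are equally close.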